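Which barrier stands higher when this ring sheds carbon dioxide, the one toward the Z-alkene or the one toward the E-alkene?

I start with the ring, `CC(=O)O[C:4]1=[CH:8][CH2:9][C:1](=O)[O:5][C@@H:2]1C`. I walk around it: C4, C8, C9, C1, O5, C2, and back to C4. The ring has six atoms. C1 is the carbonyl carbon of a ring ester, and O5 is the ring oxygen of that ester. C2 bears a methyl group and one hydrogen. C4 bears the acetate group through its oxygen, and C4 is double-bonded to C8. C9 is the methylene carbon between C8 and C1.

Now I read off what has to change. Carbon dioxide contains C1 and O5, and that unit has to leave the ring. C9-C1 breaks. C2-O5 breaks. O5-C1 rises to a double bond. Two bonds break, and no new bond forms as drawn. Then I look at the carbon chain that stays behind. C9-C8 rises to a double bond. C8-C4 drops to a single bond. C4-C2 rises to a double bond. So a diene remains, with the acetate group on C4 and the methyl group on C2.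

Here is the fork. The Z-alkene path is written `CC(=O)O[C:4]1=[CH:8][CH2:9][C:1](=O)[O:5][C@@H:2]1C>>CC(=O)O/[C:4]([CH:8]=[CH2:9])=[CH:2]\C.O=[C:1]=[O:5]`. The E-alkene path is written `CC(=O)O[C:4]1=[CH:8][CH2:9][C:1](=O)[O:5][C@H:2]1C>>CC(=O)O/[C:4]([CH:8]=[CH2:9])=[CH:2]/C.O=[C:1]=[O:5]`. The list of changing bonds is the same on both paths. The two drawn reactants are mirror images, with opposite configurations at C2, but either enantiomer can take either path. The new C4-C2 double bond gives each path its name.

That leaves four open questions. How high is each barrier? Of C9-C1 and C2-O5, which has come further at each transition state? Where on the path does each transition state stand? How do the two product sides compare in energy? I take them in turn and settle each one before I move on.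

The barriers come now, and I need energies for them. What follows is electronic energy at ωB97M-V/def2-TZVP on geometries from B3LYP-D3(BJ)/def2-SVP in the gas phase wherever nothing else is named, with each barrier counted from the reactant at its lowest located minimum. I set the two paths against each other: from the E-alkene path to the Z-alkene path the barrier in electronic energy above the reactant at its lowest located minimum at ωB97M-V/def2-TZVP//B3LYP-D3(BJ)/def2-SVP in the gas phase goes down by 7.5 kcal/mol, from 48.7 kcal/mol to 41.2 kcal/mol. For the fork itself, the Z-alkene path is favoured over the E-alkene path, of the paths computed.

I turn to the transition states and ask how the bonds have moved on each path. For that I need a measure of bond change. The bond orders are of Wiberg's kind, in the IAO basis, at B3LYP-D3(BJ)/def2-SVP. I put the two structures next to each other: the two paths are about the same in the mean share of their change in bond order that the two breaking bonds have made, the share of its change in bond order that C9-C1 has made, the share of its change in bond order that C2-O5 has made and the synchronicity, all at the transition state.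

Where do the two transition states stand along their paths? The transition state is central in both paths.

Now the two breaking bonds, one path at a time. I begin with the Z-alkene path. C2-O5 is further along than C9-C1 at the Z-alkene transition state. I repeat the question for the E-alkene path. C2-O5 is further along than C9-C1 at the E-alkene transition state.

Next I go to the far end of each path. Each product side holds a diene and carbon dioxide, and the two dienes differ in their geometry at the new double bond. How do the two sides compare? The Z-alkene path has a reaction energy of 0.8 kcal/mol in electronic energy between the separate, relaxed molecules of the two sides at ωB97M-V/def2-TZVP//B3LYP-D3(BJ)/def2-SVP in the gas phase on the Z-alkene path. The E-alkene path has a reaction energy of 2.8 kcal/mol in electronic energy between the separate, relaxed molecules of the two sides at ωB97M-V/def2-TZVP//B3LYP-D3(BJ)/def2-SVP in the gas phase on the E-alkene path. Side by side, the reaction energy in electronic energy between the separate, relaxed molecules of the two sides at ωB97M-V/def2-TZVP//B3LYP-D3(BJ)/def2-SVP in the gas phase on the Z-alkene path, 0.8 kcal/mol, is lower than that on the E-alkene path, 2.8 kcal/mol.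

I take one last look at the two barriers. The Z-alkene path has a 36.3 kcal/mol barrier in electronic energy above the reactant at its lowest located minimum at B3LYP-D3(BJ)/def2-SVP in the gas phase on the Z-alkene path. The E-alkene path has a 42.8 kcal/mol barrier in electronic energy above the reactant at its lowest located minimum at B3LYP-D3(BJ)/def2-SVP in the gas phase on the E-alkene path. Side by side, the barrier in electronic energy above the reactant at its lowest located minimum at B3LYP-D3(BJ)/def2-SVP in the gas phase on the E-alkene path, 42.8 kcal/mol, is higher than that on the Z-alkene path, 36.3 kcal/mol.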